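The ring `CCOC(=O)[C:4]1=[C:3](C)[CH2:7][N:5]=[N:9][CH2:2]1` has six members. The ester group sits on C4 and a methyl group sits on C3, and these two carbons share the ring double bond. C2 is a methylene carbon bonded to C4 and N9, and C7 is a methylene carbon bonded to C3 and N5. The two nitrogens are joined by a double bond.

What happens to this ring? The step as drawn is `CCOC(=O)[C:4]1=[C:3](C)[CH2:7][N:5]=[N:9][CH2:2]1>>CCOC(=O)[C:4]([C:3](C)=[CH2:7])=[CH2:2].[N:5]#[N:9]`.

As drawn, from left to right, this step is a retro-Diels-Alder loss of dinitrogen from a 3,6-dihydropyridazine to a diene.

Which bonds change? C7-N5 and C2-N9 break in the same step. C7-C3 and C4-C2 each rise to a double bond, C3-C4 drops to a single bond, and the nitrogen pair leaves as free dinitrogen.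

What should this cost, and what should it release? The forecaster pictured six electrons moving in a cycle through a single transition state. It reasoned that the triple bond of free dinitrogen should be the main gain. It also reasoned that the conjugated diene should add to that gain. The forecaster thought the carbon-nitrogen bonds weaker than carbon-carbon bonds. It argued that the developing triple bond should ease the transition state. The ester group on C4 was thought to lower the barrier further. The forecaster guessed one value for the barrier and one for the reaction energy.

How high is the barrier? Here barriers are counted from the reactant at its lowest located minimum; unless something else is named they are given in electronic energy, in the gas phase, at ωB97M-V/def2-TZVP//B3LYP-D3(BJ)/def2-SVP. The calculation finds a barrier in electronic energy above the reactant at its lowest located minimum at ωB97M-V/def2-TZVP//B3LYP-D3(BJ)/def2-SVP in the gas phase that comes to 14.2 kcal/mol. The blind forecast of 30.0 kcal/mol for the barrier in electronic energy above the reactant at its lowest located minimum at ωB97M-V/def2-TZVP//B3LYP-D3(BJ)/def2-SVP in the gas phase came out 15.8 kcal/mol too high.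

Does that number depend on the kind of energy? Zero-point energy brings a barrier in electronic energy with zero-point energy above the reactant at its lowest located minimum at ωB97M-V/def2-TZVP//B3LYP-D3(BJ)/def2-SVP in the gas phase that comes to 12.5 kcal/mol. The enthalpy of activation is the heat content of the saddle point minus that of the reactant, with zero-point and thermal energy included. For this step the calculation has a barrier in enthalpy above the reactant at its lowest located minimum at ωB97M-V/def2-TZVP//B3LYP-D3(BJ)/def2-SVP in the gas phase that comes to 12.5 kcal/mol. Next comes a barrier in free energy (harmonic, 1 atm) above the reactant at its lowest located minimum at ωB97M-V/def2-TZVP//B3LYP-D3(BJ)/def2-SVP in the gas phase that comes to 12.7 kcal/mol. The other treatment of the low modes brings a barrier in free energy (low modes after Grimme, 1 atm) above the reactant at its lowest located minimum at ωB97M-V/def2-TZVP//B3LYP-D3(BJ)/def2-SVP in the gas phase that comes to 12.6 kcal/mol. The other standard state brings a barrier in free energy (low modes after Grimme, 1 M) above the reactant at its lowest located minimum at ωB97M-V/def2-TZVP//B3LYP-D3(BJ)/def2-SVP in the gas phase that comes to 12.6 kcal/mol. Its harmonic counterpart is a barrier in free energy (harmonic, 1 M) above the reactant at its lowest located minimum at ωB97M-V/def2-TZVP//B3LYP-D3(BJ)/def2-SVP in the gas phase that comes to 12.7 kcal/mol.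

What do other levels make of the same geometries? The barrier in electronic energy above the reactant at its lowest located minimum in the gas phase, always with the saddle point and the minima on both sides as optimised at B3LYP-D3(BJ)/def2-SVP, comes to 11.1 kcal/mol at B3LYP-D3(BJ)/def2-SVP, 12.7 kcal/mol at M06-2X/def2-TZVP, 15.4 kcal/mol at ωB97X-D/6-311+G(d,p), 15.2 kcal/mol at ωB97X-D/def2-TZVP and 14.2 kcal/mol at ωB97M-V/def2-TZVP.

Three shifts start from the geometry's own level. In electronic energy in the gas phase, the change from B3LYP-D3(BJ)/def2-SVP to M06-2X/def2-TZVP//B3LYP-D3(BJ)/def2-SVP raises the barrier, counted from the reactant at its lowest located minimum, by 1.6 kcal/mol. Next, in electronic energy in the gas phase, the change from B3LYP-D3(BJ)/def2-SVP to ωB97X-D/6-311+G(d,p)//B3LYP-D3(BJ)/def2-SVP raises the barrier, counted from the reactant at its lowest located minimum, by 4.3 kcal/mol. Then, in electronic energy in the gas phase, the change from B3LYP-D3(BJ)/def2-SVP to ωB97X-D/def2-TZVP//B3LYP-D3(BJ)/def2-SVP raises the barrier, counted from the reactant at its lowest located minimum, by 4.1 kcal/mol.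

Where does the step lead? The path ends with a reaction energy in electronic energy between the minima at the two ends of the path at ωB97M-V/def2-TZVP//B3LYP-D3(BJ)/def2-SVP in the gas phase that comes to -34.0 kcal/mol. The geometry's own level has a reaction energy in electronic energy between the minima at the two ends of the path at B3LYP-D3(BJ)/def2-SVP in the gas phase that comes to -28.2 kcal/mol. The two sides show a reaction energy in electronic energy between the separate, relaxed molecules of the two sides at ωB97M-V/def2-TZVP//B3LYP-D3(BJ)/def2-SVP in the gas phase that comes to -31.8 kcal/mol. The blind forecast of -48.0 kcal/mol for the reaction energy in electronic energy between the separate, relaxed molecules of the two sides at ωB97M-V/def2-TZVP//B3LYP-D3(BJ)/def2-SVP in the gas phase came out 16.2 kcal/mol too low.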